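`C[C:7]#[N+:5][C-:9](c1ccco1)[CH:10]=[C:4](C)[CH3:3]>>C/[CH:7]=[N:5]/[C:9](c1ccco1)=[CH:10]\[C:4](C)=[CH2:3]`

`COC(=O)C[C-:9]([N+:5]#[C:7]C)[CH:10]=[C:4](C)[CH3:3]>>COC(=O)C[C:9](/[N:5]=[CH:7]/C)=[CH:10]/[C:4](C)=[CH2:3]`

The two reactions shown share their class: either one, taken from left to right as drawn, is a [1,6] shift of hydrogen from a methyl group, cis to the dipole on the far carbon of the vinyl group, to the nitrile carbon of a C-vinyl nitrile ylide, giving a 2-azatriene.

The single change between the two structures is the group on C9: a furan ring joined through a ring carbon in the 2-furyl member, and a methylene carrying the ester group in the (methoxycarbonyl)methyl member. On the left-hand side of each reaction stands an open chain with formal charges: plus on N5, minus on C9. C7 is triple-bonded to N5, C10 is double-bonded to C4, and H3 sits on the methyl carbon C3. On the right-hand side stands a neutral open chain with three double bonds, with the former H3 on C7 and C3 as a methylene end.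

In both members, H3-C7 forms and H3-C3 breaks. C3-C4 rises to a double bond, C10-C9 rises to a double bond, and C4-C10 drops to a single bond. The triple bond at N5 is a double bond on the right-hand side.

On both sides the changed group stands directly on C9, an atom whose bonds change. C9 is two bonds from C7 and three bonds from C3. In the (methoxycarbonyl)methyl member the ester group is attached to the methylene on C9, and that methylene is the atom bonded to C9.

Lower means further towards the negative; at 1.0 kcal/mol or less apart, two reaction energies are too close to call; for both members the reaction energy is taken between the reactant and the product, each at its lowest located minimum, right-hand side less left-hand side; the same structures, optimised at B3LYP-D3(BJ)/def2-SVP, are used for both kinds of energy, and the harmonic frequencies come from that level; only the kind of energy changes; level and medium stay B3LYP-D3(BJ)/def2-SVP and the gas phase; free energy is meant at 298.15 K, with each molecule as an ideal gas at 1 atm.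

In electronic energy the 2-furyl member shows a reaction energy of -20.5 kcal/mol, the (methoxycarbonyl)methyl member one of -22.9 kcal/mol; the difference comes to 2.4 kcal/mol, and the lower value belongs to the (methoxycarbonyl)methyl member.

In free energy the reaction energy of the 2-furyl member is -18.7 kcal/mol and that of the (methoxycarbonyl)methyl member -20.6 kcal/mol: a difference of 1.9 kcal/mol, and the (methoxycarbonyl)methyl member lies lower.

The difference, the (methoxycarbonyl)methyl member's reaction energy less the 2-furyl member's, is itself a reaction energy: that of a formal exchange, the (methoxycarbonyl)methyl member's reaction run forwards and the 2-furyl member's run backwards.

Between electronic energy and free energy the shifts in reaction energy are +1.8 kcal/mol for the 2-furyl member, +2.3 kcal/mol for the (methoxycarbonyl)methyl member; the difference was -2.4 kcal/mol and becomes -1.9 kcal/mol: a change of 0.5 kcal/mol.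

For 123 counted pairs from 113 reactions of the class, 0.5 kcal/mol is the median size of a difference's change, 2.1 kcal/mol that of a reaction energy's shift; in eight pairs out of ten the change is 1.0 kcal/mol or less; a lower member is named in electronic energy in 88 pairs; in free energy that member stays lower in 78, gives way in none, and the call is too close in 10; this pair was itself counted for the class.

On a further pair from this class, take the difference in free energy to be its value in electronic energy: within 1.0 kcal/mol of that value eight times out of ten; the lower member stays the lower in 78 of 88 pairs that can be ranked; a difference changes by 0.5 kcal/mol in the median, a reaction energy on its own shifts by 2.1 kcal/mol: at least twice as much; the 1.0 kcal/mol reflects how the differences scatter, not how accurate the harmonic treatment is.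

In this pair the difference changes by 0.5 kcal/mol, within the rule's 1.0 kcal/mol; the (methoxycarbonyl)methyl member stays the lower member, in electronic energy and in free energy.

How often such an estimate holds was counted on some computed cases of the class; for further cases it may hold less often.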